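Which groups stand on the reacting atoms of `FC(F)(F)[C:5]#[N+:8][S-:2].CO[C@@H](C)[CH:7]=[O:1]>>CO[C@@H](C)[C@H:7]1[S:2][N:8]=[C:5](C(F)(F)F)[O:1]1`? The nitrile sulfide `FC(F)(F)[C:5]#[N+:8][S-:2]` is a chain of three reacting atoms, C5, N8 and S2. C5 carries a trifluoromethyl group and is joined to N8 by a triple bond. N8 bears a formal positive charge, and S2, at the open end of the chain, bears a formal negative charge and has N8 as its one neighbour. The aldehyde `CO[C@@H](C)[CH:7]=[O:1]` brings C7 and O1, joined by a double bond. O1 is bonded to C7 alone. C7 carries one hydrogen and one carbon substituent. That carbon stands next to the reacting atoms, bears a methoxy group, a methyl group and a hydrogen, and is drawn as a stereocentre of defined configuration.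

The step drawn here, read from left to right, is a 1,3-dipolar cycloaddition of a nitrile sulfide to a carbonyl group.

Which atoms meet? Two bonds form. C5-O1 joins the carbon end of the chain to the aldehyde oxygen, and S2-C7 joins the sulfur end of the chain to the aldehyde carbon.

What becomes of the bonds already present between the reacting atoms? O1-C7 drops to a single bond. C5-N8, drawn as a triple bond on the left, is drawn as a double bond on the right. Neither of the two breaks, and the bond between nitrogen and sulfur is drawn single on both sides.

How does each reacting atom change its neighbours? C5 goes from two neighbours to three, with O1 as the new one. C7 goes from three to four, with S2 as the new one. O1 and S2 each go from one neighbour to two, and N8 keeps its two.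

What stands on the right? The product `CO[C@@H](C)[C@@H:7]1[O:1][C:5](C(F)(F)F)=[N:8][S:2]1` is a five-membered ring of O1, C5, N8, S2 and C7, drawn with the formal charges gone. The trifluoromethyl group stays on C5, which is now bonded to O1 and doubly bonded to N8. C7 is now bonded to both O1 and S2, keeps its hydrogen and its substituent with the methoxy and methyl groups, and is drawn as a second stereocentre.

Energies are electronic, at B3LYP-D3(BJ)/def2-SVP in the gas phase, counted from the complex of the two partners; how far a bond has come means the share made of its change in Wiberg bond order between the path's two ends. The step has a barrier of 8.9 kcal/mol and a reaction energy of -33.1 kcal/mol. The saddle point has C5-O1 at 1.98 Å (bond order 0.28) and S2-C7 at 2.64 Å (bond order 0.31).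

At the saddle point the two forming bonds have come 29% of their way on the mean; its class, 56 steps computed alike, has a median of 32%, with eight of ten from 29% to 34%: this step lies at the lower edge of that span, within a point of its end. Halved at the median of their reaction energies, -23.5 kcal/mol, these steps show a median of 31% at the saddle points of the more downhill half and of 32% in the other half: within a point of each other: in this class the two halves do not part; this step is of the more downhill half. Three classes computed alike, in the order of their median reaction energies, each with that median and with the median of how far the bonds have come at its saddle points: a Curtius rearrangement, 222 steps: -47.6 kcal/mol, 34%; this step's class, 56 steps: -23.5 kcal/mol, 32%; a loss of carbon dioxide from a 1,3,4-oxathiazol-2-one to a nitrile sulfide, 201 steps: +8.4 kcal/mol, 62%. In this step's class the bonds have come within 3 points of the class's median in eight of ten or more of the steps: so much to allow for on a next step of the class. For steps of this kind the more reliable ωB97M-V/def2-TZVP puts the reaction energy about 13 kcal/mol lower than B3LYP-D3(BJ)/def2-SVP does, which would make it about -46 kcal/mol for this step. At ωB97M-V/def2-TZVP the median reaction energy for this step's class would be about -36 kcal/mol in place of -23.5 kcal/mol. At ωB97M-V/def2-TZVP the median reaction energy for the Curtius rearrangement would be about -56 kcal/mol in place of -47.6 kcal/mol. At ωB97M-V/def2-TZVP the median reaction energy for the loss of carbon dioxide from a 1,3,4-oxathiazol-2-one to a nitrile sulfide would be about +17 kcal/mol in place of +8.4 kcal/mol.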